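Question: for the fragmentation `C[c:8]1[n:1][nH:7][n:4][cH:3]1>>C[C:8]#[N:1].[N+:4](#[CH:3])[NH-:7]`, what would one forecast from the structures alone for the barrier, the two breaking bonds and the position of the transition state, and what does the calculation give?

The forecaster thought at once of a cycloaddition run backwards. The forecaster pictured six electrons cycling round the ring while two sigma bonds would become pi bonds.

What the drawn structures show is this. The reactant `C[c:8]1[cH:3][n:4][nH:7][n:1]1` is a five-membered ring of two carbons and three nitrogens. C8 carries the methyl group, N7 carries the hydrogen, and C3 carries a hydrogen of its own. C8-C3 breaks and N1-N7 breaks. Cutting these two ring bonds leaves two fragments. C8 and N1, with the methyl group, leave as `CC#N`. C3, N4 and N7 stay joined as `[CH:3]#[N+:4][NH-:7]`, drawn with a positive formal charge on N4 and a negative one on N7. All five ring atoms take part.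

The forecaster reasoned that the ring would give up a great deal of stabilization on opening. It thought that the three-atom fragment would be a high-energy species with nothing to make up for that loss. The forecaster judged that the methyl group on C8 could help the growing nitrile only slightly. The reaction was therefore expected to cost much energy. The forecaster argued that the transition state of such a fragmentation should look like the products, and that the barrier should be set accordingly. Both breaking bonds were expected to be long already at the top of the path. The forecaster assumed that C8-C3 would be stretched more than N1-N7, since it thought of the nitrile fragment as the more stable product already taking shape.

Now the calculation, starting with geometry. In the ring the calculation gives C8-C3 at 1.42 Å at the reactant end of the path and N1-N7 at 1.33 Å. At the saddle point it gives C8-C3 at 2.09 Å and N1-N7 at 2.34 Å at the transition state. The guess that C8-C3 would be stretched more than N1-N7 did not hold. On the course of the path, the path has a single stage.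

Lengths say how far the atoms have moved apart; bond orders say how much bonding is left. In what comes next, by bond order is meant the Wiberg bond order in the IAO basis, by charge the IAO charge. The calculation finds a C8-C3 bond order of 0.35 at the transition state and an N1-N7 bond order of 0.25. Set side by side, the bond order of C8-C3 at the transition state, 0.35, is larger than that of N1-N7, 0.25. Counted as progress, C8-C3 has made 74% of its change in bond order at the transition state, and N1-N7 has made 82% of its change in bond order. For the pair, on average the two breaking bonds stand at 78% of their change in bond order. The calculation also assigns a synchronicity of 0.95 at the transition state.

The bonds that stay within the fragments are the next to look at. In the nitrile fragment the calculation gives a C8-N1 bond order of 2.55 at the transition state. In the three-atom fragment it gives an N7-N4 bond order of 1.55 and an N4-C3 bond order of 2.06.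

The product is drawn with a negative formal charge on N7, and the charges on that atom can be set beside the drawing. The calculation puts a charge of 0.00 e on N7 at the reactant end of the path and a charge of -0.26 e on N7 at the transition state.

The question of energy remains. A word on convention is needed here: unless something else is named, an energy here is an electronic energy at B3LYP-D3(BJ)/def2-SVP in the gas phase, and a barrier is counted from the minimum at the reactant end of the path. For the climb from the ring to the saddle point the calculation gives a barrier of 79.6 kcal/mol in electronic energy above the minimum at the reactant end of the path at B3LYP-D3(BJ)/def2-SVP in the gas phase. For the whole step it gives a reaction energy of 58.8 kcal/mol in electronic energy between the minima at the two ends of the path at B3LYP-D3(BJ)/def2-SVP in the gas phase. Two other functionals were tried on the same structure, and on this one geometry the barrier in electronic energy above the minimum at the reactant end of the path in the gas phase comes to 83.2 kcal/mol at M06-2X/def2-TZVP, 84.8 kcal/mol at ωB97M-V/def2-TZVP and 79.6 kcal/mol at B3LYP-D3(BJ)/def2-SVP.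

The verdicts can now be taken guess by guess. On the height of the climb: the blind forecast of 67.0 kcal/mol for the barrier in electronic energy above the minimum at the reactant end of the path at B3LYP-D3(BJ)/def2-SVP in the gas phase came out 12.6 kcal/mol too low. On where the saddle point lies along the path: the blind forecast that the transition state would be late holds: this is a late transition state. On the carbon-carbon distance: the blind forecast of 2.20 Å for C8-C3 at the transition state came out 0.11 Å too long, which counts as a hit. On the nitrogen-nitrogen distance: the forecast of 2.05 Å for N1-N7 came out 0.29 Å too short.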